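`O[C@@:6]12CO[C@@H:5]1[CH2:4]2`

Which groups sit on the reacting atoms? C6 bears a hydroxyl group and an unlabelled methylene carbon, C5 bears the ring oxygen and one hydrogen, and C4 is a methylene carbon with H4 as one of its two hydrogens. The unlabelled methylene carbon on C6 is also bonded to the ring oxygen. The step as drawn is `O[C@@:6]12CO[C@@H:5]1[CH2:4]2>>O[C:6]1=[CH:4][CH2:5]OC1`.

The bonds that change in this step: a carbon-hydrogen bond forms, a carbon-carbon bond breaks, a carbon-hydrogen bond breaks and a carbon-carbon single bond becomes a double bond; the members of its class, steps that start from one molecule, drawn from two public data sets and recomputed here, share this pattern.

Membership goes by the changing bonds and by which of them share an atom, not by what else the molecule bears; the largest member has 10 non-hydrogen atoms.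

What is the reactant? It is a bicyclic alcohol with five skeleton atoms. C4, C5 and C6 make up a three-membered carbon ring. C5, C6, the ring oxygen and the methylene carbon make up a four-membered ring. The two rings share the C6-C5 bond, C4 is bonded to both of its ends, and C6 carries no hydrogen.

Which bonds change, and between which atoms? H4 passes from one carbon to another: C4-H4 breaks and C5-H4 forms. C6-C5 breaks, and the two rings of the reactant open into one. C6-C4 rises to a double bond.

What is new in the product? It has one five-membered ring, made up of C6, C4, C5, the ring oxygen and the methylene carbon, and a double bond between C6 and C4. C6 is now an enol carbon bearing the hydroxyl group, C4 bears one hydrogen, and C5 bears two hydrogens beside the ring oxygen.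

In this class one molecule passes through the saddle point; its barriers here are measured from the minimum at the reactant end of the path, at B3LYP-D3(BJ)/def2-SVP, on that level's own geometries and harmonic frequencies, the gas ideal at 1 atm, 298.15 K. Three terms lead from the electronic barrier to the free energy of activation: zero-point energy, thermal enthalpy, and minus the temperature times the entropy, each as a change. In electronic energy the barrier is 62.9 kcal/mol, in free energy 60.2 kcal/mol: this step's correction comes to -2.7 kcal/mol. 270 steps of the class are counted: their median correction is -3.1 kcal/mol, and four of five run from -6.1 kcal/mol to -2.0 kcal/mol; this step's correction lies inside that range. With only the electronic barrier of a further step in hand: take off 3.1 kcal/mol, keep 3.0 kcal/mol as margin; at least four of five counted steps lay inside. Checked on this step itself: 59.8 kcal/mol from the rule, 60.2 kcal/mol from the calculation, a distance of 0.4 kcal/mol, inside the margin.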